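`Clc1ccc(S[C:9]([O:7][CH2:8][CH:2]=[CH2:1])=[S:4])cc1`

I look first at the ring of six reacting atoms: S4, C9, O7, C8, C2, C1. The step as drawn is `Clc1ccc(S[C:9]([O:7][CH2:8][CH:2]=[CH2:1])=[S:4])cc1>>Clc1ccc(S[C:9](=[O:7])[S:4][CH2:1][CH:2]=[CH2:8])cc1`. I walk round the reactant. S4 is doubly bonded to C9, C9 is singly bonded to O7, O7 is bonded to C8, C8 is bonded to C2, and C2 is doubly bonded to C1. C1 and S4 are the two ends of this chain, with no bond between them in the reactant. The third group on C9, a sulfur carrying the chlorophenyl ring, stands outside the six atoms.

Now I read across to the product. S4-C1 forms. O7-C8 breaks. C9-O7 rises to a double bond. S4-C9 drops to a single bond. C8-C2 rises to a double bond. C2-C1 drops to a single bond. That settles the bookkeeping. The step drawn here, read from left to right, is a concerted [3,3] rearrangement of an O-allylic thiono compound to the S-allylic thiolo compound. In the calculation, the six atoms at the saddle point lie roughly as in the chair form of cyclohexane.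

Three questions remain open. How high is the saddle point above the reactant? What happens to that height when I change the kind of energy? Where does the step lead?

I need a convention first: read every energy as electronic energy at ωB97M-V/def2-TZVP on geometries from B3LYP-D3(BJ)/def2-SVP in the gas phase unless the sentence names something else, and every barrier as measured from the reactant at its lowest located minimum. The calculation's starting number is a barrier of 30.9 kcal/mol in electronic energy above the reactant at its lowest located minimum at ωB97M-V/def2-TZVP//B3LYP-D3(BJ)/def2-SVP in the gas phase. I bring in zero-point energy and write down a barrier of 29.6 kcal/mol in electronic energy with zero-point energy above the reactant at its lowest located minimum at ωB97M-V/def2-TZVP//B3LYP-D3(BJ)/def2-SVP in the gas phase. Next I go to enthalpy and note a barrier of 29.3 kcal/mol in enthalpy above the reactant at its lowest located minimum at ωB97M-V/def2-TZVP//B3LYP-D3(BJ)/def2-SVP in the gas phase. Then comes free energy, with a barrier of 30.1 kcal/mol in free energy (harmonic, 1 atm) above the reactant at its lowest located minimum at ωB97M-V/def2-TZVP//B3LYP-D3(BJ)/def2-SVP in the gas phase.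

The treatment after Grimme places each vibration's entropy between that of a harmonic oscillator and that of a free rotor, the softer the vibration the closer to the rotor, and it leaves zero-point energy and enthalpy harmonic. With that treatment I note a barrier of 30.0 kcal/mol in free energy (low modes after Grimme, 1 atm) above the reactant at its lowest located minimum at ωB97M-V/def2-TZVP//B3LYP-D3(BJ)/def2-SVP in the gas phase.

The standard state is the last thing I change. The harmonic treatment now carries a barrier of 30.1 kcal/mol in free energy (harmonic, 1 M) above the reactant at its lowest located minimum at ωB97M-V/def2-TZVP//B3LYP-D3(BJ)/def2-SVP in the gas phase. The treatment after Grimme carries a barrier of 30.0 kcal/mol in free energy (low modes after Grimme, 1 M) above the reactant at its lowest located minimum at ωB97M-V/def2-TZVP//B3LYP-D3(BJ)/def2-SVP in the gas phase.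

That leaves the far end of the path. I note a reaction energy of -12.5 kcal/mol in electronic energy between the minima at the two ends of the path at B3LYP-D3(BJ)/def2-SVP in the gas phase. I close on a reaction energy of -13.1 kcal/mol in electronic energy between the minima at the two ends of the path at ωB97M-V/def2-TZVP//B3LYP-D3(BJ)/def2-SVP in the gas phase.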